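`CC(=O)OCC[S:5]C.C/C=C/[CH2:2][Br:9]`

Sulfur S5 in `CSCCOC(C)=O` carries a methyl group and a two-carbon chain that ends at the oxygen of an acetate ester, while carbon C2 in `C/C=C/[CH2:2][Br:9]` bears bromine Br9 and stands next to a trans carbon-carbon double bond with a methyl group at its far end. The drawn step is `CC(=O)OCC[S:5]C.C/C=C/[CH2:2][Br:9]>>C/C=C/[CH2:2][S@@+:5](C)CCOC(C)=O.[Br-:9]`. The step drawn here, read from left to right, is a bimolecular alkylation of a sulfide by an alkyl halide to a sulfonium salt. In it S5-C2 forms and C2-Br9 breaks; the left side is neutral, and the right side holds a positive sulfur and a bromide anion.

How high should the climb to that exchange be? The forecaster reasoned that an ester two carbons from sulfur would reduce the availability of the lone pair only mildly. The neighbouring double bond should stabilise the transition state through conjugation at C2, and the far methyl group should add a little electron donation. Bromide was expected to be a good leaving group. The polar medium should stabilise the charged transition state relative to the neutral reactants. The forecaster concluded that the barrier would lie below that of a simple primary alkyl bromide. The forecaster argued that charge separation would govern the reaction energy. Forming the two ions should cost energy, and the medium should recover it. The forecaster judged that the step would be exothermic.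

An energy scale comes first. The level is ωB97M-V/def2-TZVP//B3LYP-D3(BJ)/ma-def2-SVP (with p functions on hydrogen) in a conductor-like polarizable continuum model of acetonitrile and the energies are given in electronic energy, unless something else is named; a barrier is counted from the separated molecules; the geometries were optimised in that medium too. For the saddle point of this step the calculation gives a barrier of 13.7 kcal/mol in electronic energy above the separated molecules at ωB97M-V/def2-TZVP//B3LYP-D3(BJ)/ma-def2-SVP (with p functions on hydrogen) in a conductor-like polarizable continuum model of acetonitrile. The blind forecast of 17.0 kcal/mol for the barrier in electronic energy above the separated molecules at ωB97M-V/def2-TZVP//B3LYP-D3(BJ)/ma-def2-SVP (with p functions on hydrogen) in a conductor-like polarizable continuum model of acetonitrile was 3.3 kcal/mol too high.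

The same saddle point can now be read in other kinds of energy. Zero-point energy is the next term, and with it the step has a barrier of 13.9 kcal/mol in electronic energy with zero-point energy above the separated molecules at ωB97M-V/def2-TZVP//B3LYP-D3(BJ)/ma-def2-SVP (with p functions on hydrogen) in a conductor-like polarizable continuum model of acetonitrile. Enthalpy brings a barrier of 14.2 kcal/mol in enthalpy above the separated molecules at ωB97M-V/def2-TZVP//B3LYP-D3(BJ)/ma-def2-SVP (with p functions on hydrogen) in a conductor-like polarizable continuum model of acetonitrile. The harmonic treatment then yields a barrier of 26.0 kcal/mol in free energy (harmonic, 1 atm) above the separated molecules at ωB97M-V/def2-TZVP//B3LYP-D3(BJ)/ma-def2-SVP (with p functions on hydrogen) in a conductor-like polarizable continuum model of acetonitrile. Going from electronic energy to free energy (harmonic, 1 atm) at B3LYP-D3(BJ)/ma-def2-SVP (with p functions on hydrogen) in a conductor-like polarizable continuum model of acetonitrile raises the barrier, counted from the separated molecules, by 12.3 kcal/mol. Treating the low modes separately leads to a barrier of 27.1 kcal/mol in free energy (low modes after Grimme, 1 atm) above the separated molecules at ωB97M-V/def2-TZVP//B3LYP-D3(BJ)/ma-def2-SVP (with p functions on hydrogen) in a conductor-like polarizable continuum model of acetonitrile.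

A standard state is the reference pressure or concentration to which every dissolved species is referred when its free energy is quoted. On the molar reference the harmonic treatment yields a barrier of 24.1 kcal/mol in free energy (harmonic, 1 M) above the separated molecules at ωB97M-V/def2-TZVP//B3LYP-D3(BJ)/ma-def2-SVP (with p functions on hydrogen) in a conductor-like polarizable continuum model of acetonitrile. The low-mode treatment on that reference arrives at a barrier of 25.2 kcal/mol in free energy (low modes after Grimme, 1 M) above the separated molecules at ωB97M-V/def2-TZVP//B3LYP-D3(BJ)/ma-def2-SVP (with p functions on hydrogen) in a conductor-like polarizable continuum model of acetonitrile.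

The geometries can also stay fixed while the level of theory is exchanged. Across four levels, the barrier in electronic energy above the separated molecules in a conductor-like polarizable continuum model of acetonitrile, always with the saddle point and the minima on both sides as optimised at B3LYP-D3(BJ)/ma-def2-SVP (with p functions on hydrogen), comes to 4.6 kcal/mol at B3LYP-D3(BJ)/ma-def2-SVP (with p functions on hydrogen), 10.5 kcal/mol at PBE0-D3(BJ)/def2-TZVP, 13.2 kcal/mol at ωB97X-D/def2-TZVP and 13.7 kcal/mol at ωB97M-V/def2-TZVP.

Three media remain to compare on those geometries. Going from the gas phase to a conductor-like polarizable continuum model of dichloromethane at B3LYP-D3(BJ)/ma-def2-SVP (with p functions on hydrogen), both on the geometries optimised in a conductor-like polarizable continuum model of acetonitrile, in electronic energy, lowers the barrier, counted from the separated molecules, by 10.1 kcal/mol. For the medium of the geometry itself, going from the gas phase to a conductor-like polarizable continuum model of acetonitrile at B3LYP-D3(BJ)/ma-def2-SVP (with p functions on hydrogen), both on the geometries optimised in a conductor-like polarizable continuum model of acetonitrile, in electronic energy, lowers the barrier, counted from the separated molecules, by 11.5 kcal/mol. Going from the gas phase to a conductor-like polarizable continuum model of water at B3LYP-D3(BJ)/ma-def2-SVP (with p functions on hydrogen), both on the geometries optimised in a conductor-like polarizable continuum model of acetonitrile, in electronic energy, lowers the barrier, counted from the separated molecules, by 11.8 kcal/mol.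

The step ends at the sulfonium salt and bromide. The calculation finds a reaction energy in electronic energy between the minima at the two ends of the path at ωB97M-V/def2-TZVP//B3LYP-D3(BJ)/ma-def2-SVP (with p functions on hydrogen) in a conductor-like polarizable continuum model of acetonitrile that comes to -5.6 kcal/mol. The geometry's own level yields a reaction energy in electronic energy between the minima at the two ends of the path at B3LYP-D3(BJ)/ma-def2-SVP (with p functions on hydrogen) in a conductor-like polarizable continuum model of acetonitrile that comes to -5.2 kcal/mol. The separated species show a reaction energy in electronic energy between the separate, relaxed molecules of the two sides at ωB97M-V/def2-TZVP//B3LYP-D3(BJ)/ma-def2-SVP (with p functions on hydrogen) in a conductor-like polarizable continuum model of acetonitrile that comes to -6.0 kcal/mol. The blind forecast of -5.0 kcal/mol for the reaction energy in electronic energy between the separate, relaxed molecules of the two sides at ωB97M-V/def2-TZVP//B3LYP-D3(BJ)/ma-def2-SVP (with p functions on hydrogen) in a conductor-like polarizable continuum model of acetonitrile was 1.0 kcal/mol too high, which counts as a hit.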